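`c1cn[n:6][c:5]([N:7]=[N+:4]=[N-:8])c1>>c1cn[n:6]2[n:8][n:4][n:7][c:5]2c1`

`FC(F)(F)Oc1cc[c:5]([N:7]=[N+:4]=[N-:8])[n:6]n1>>FC(F)(F)Oc1cc[c:5]2[n:7][n:4][n:8][n:6]2n1`

As drawn, from left to right, either reaction is an azide-tetrazole ring closure.

In the hydrogen member and in the trifluoromethoxy member alike, the reacting unit is the same: an azide group on ring carbon C5 of a pyridazine, a six-membered ring of four carbons and two adjacent nitrogens. The azide chain runs from N7, bonded to C5, through the central atom N4 to the terminal atom N8, and N6 is the ring nitrogen bonded to C5. In both reactions N6-N8 forms, and no bond breaks as drawn. C5-N7 gains double-bond character in the same step. The new ring holds five atoms: C5, N7, N4, N8 and N6. The one change between the members lies at the ring carbon joined to the second ring nitrogen, the neighbour of N6: the hydrogen member carries hydrogen there, and the trifluoromethoxy member carries the trifluoromethoxy group, bonded through its oxygen. That carbon stands two ring bonds from N6 and three from C5. The group sits on no reacting atom and next to none. Each product is a fused bicycle, a tetrazole ring sharing C5 and N6 with the six-membered ring.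

Both kinds of energy rest on the geometries computed at B3LYP-D3(BJ)/def2-SVP, and the harmonic frequencies are computed there too; the zero of both barriers is the reactant at its lowest located minimum; at 1.0 kcal/mol or less a gap counts as too close to call; the level and the medium stay the same throughout: B3LYP-D3(BJ)/def2-SVP, in the gas phase; a free energy here means 298.15 K and an ideal gas at 1 atm for every molecule. The barriers in electronic energy are 18.2 kcal/mol for the hydrogen member and 19.4 kcal/mol for the trifluoromethoxy member: the hydrogen member has the lower barrier, by 1.2 kcal/mol. The hydrogen member's barrier stands at 18.6 kcal/mol and the trifluoromethoxy member's at 19.8 kcal/mol in free energy: the hydrogen member has the lower barrier, by 1.2 kcal/mol. The change from electronic energy to free energy moves the hydrogen member's barrier by +0.4 kcal/mol and the trifluoromethoxy member's by +0.4 kcal/mol; the gap, the trifluoromethoxy member's barrier less the hydrogen member's, stays at +1.2 kcal/mol: unchanged to the tenth. Across 424 counted pairs of 368 reactions in this class, a gap moves by 0.1 kcal/mol in the median where a barrier moves by 0.3 kcal/mol (sizes alone), and by 0.3 kcal/mol or less in eight pairs of ten; among the 82 pairs with a called gap in electronic energy the order is the same in free energy for 79, the other way round for none and too close to call for 3; this pair is among those counted. With a further pair of the class in view, the gap in electronic energy carries over to free energy as it is, within 0.3 kcal/mol in eight cases of ten; against a gap's 0.1 kcal/mol, a barrier's own median move is 0.3 kcal/mol: twice as much or more; these numbers leave aside how near the harmonic treatment comes to the truth. Worked on this pair: a move of 0.0 kcal/mol, within the allowance of 0.3 kcal/mol; and the order stands: the lower barrier is the hydrogen member's in electronic energy and in free energy.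

How often such an estimate holds was counted on some computed cases of the class; for further cases it may hold less often.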